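`C#C[C@H]1[N:4](C)[CH2:3]1`

Student: If the hydrogen on the ring carbon of this aziridine hops over to the nitrogen next door, how could I estimate the cost and the look of the saddle point from the drawing alone?

Start with the bookkeeping. One bond, C3-H3, breaks, and one bond, N4-H3, forms. Nothing else is redrawn. The starting molecule is `C#C[C@@H]1CN1C`, and with the reacting atoms labelled the whole step reads `C#C[C@H]1[N:4](C)[CH2:3]1>>C#C[C@H]1[NH+:4](C)[CH-:3]1`. C3 and N4 are neighbours in the three-membered ring, so H3 moves between two atoms that are already bonded to each other, and the reacting atoms C3, N4 and H3 themselves make up a ring of three atoms at the saddle point. In the drawn product `C#C[C@@H]1[CH-:3][NH+:4]1C` the nitrogen bears a formal positive charge, and the carbon beside it has a formal negative charge. The methyl group stays on N4, and the ethynyl group sits on the other ring carbon, the one that takes no part.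

Now the estimate that somebody made who saw only these drawings. The forecaster reasoned that the product should lie high in energy, since it would separate charge with nothing around it to stabilise that charge. Two things were expected to soften this somewhat: a carbanion on a three-membered ring carbon should have extra s-character and tolerate negative charge a little better than an open-chain carbon would, and the substituents on nitrogen should help to spread the positive charge. The ethynyl group was expected to help little, sitting on the other carbon with a saturated centre in between. On top of that costly product, the forecaster expected a further price for passing the hydrogen through a tight three-centre arrangement in which both partial bonds would be stretched, and placed the barrier well above the expected reaction energy. With so costly a product, the forecaster reasoned that the saddle point should look like that product: the hydrogen should already be nearer to nitrogen than to carbon, bridging the carbon-nitrogen bond, with both distances clearly stretched beyond ordinary bond lengths.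

What does the calculation give? The geometry comes from B3LYP-D3(BJ)/def2-SVP in the gas phase. The path runs in one stage. For reference, the ends of the path show C3-H3 measuring 1.09 Å at the reactant end of the path and N4-H3 measuring 1.02 Å at the product end of the path. The saddle point itself has N4-H3 at 1.15 Å and C3-H3 at 1.41 Å at the transition state. Bond orders give a second view of the same point: the Wiberg bond order (IAO basis) of N4-H3 at the transition state, 0.54, is larger than that of C3-H3, 0.35. The charges there show C3 carrying an IAO charge of -0.36 e at the transition state and H3 carrying an IAO charge of 0.28 e.

Then the energies, as this level of theory gives them. The step has a reaction energy of 52.8 kcal/mol in electronic energy between the minima at the two ends of the path at B3LYP/def2-SVP//B3LYP-D3(BJ)/def2-SVP in the gas phase. The climb to the saddle point comes out as a barrier of 70.1 kcal/mol in electronic energy above the minimum at the reactant end of the path at B3LYP/def2-SVP//B3LYP-D3(BJ)/def2-SVP in the gas phase.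

Now we can go through the guesses one at a time. On the energy: the blind forecast of 72.0 kcal/mol for the barrier in electronic energy above the minimum at the reactant end of the path at B3LYP/def2-SVP//B3LYP-D3(BJ)/def2-SVP in the gas phase came out 1.9 kcal/mol too high, which counts as a hit. On the bond to nitrogen: the blind forecast of 1.28 Å for N4-H3 at the transition state came out 0.13 Å too long, which counts as a hit. On the bond to carbon: the forecast of 1.38 Å for C3-H3 came out 0.03 Å too short, which counts as a hit. On the character of the saddle point: the blind forecast that the transition state would be late holds: this is a late transition state.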